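`CC(C)(C)/[CH:8]=[CH:9]/[CH2:7][Se@@:5](C)=[O:1]`

What changes, atom by atom, between the two sides of this step? Start with the groups on the drawing, where a tert-butyl group sits on C8 and a methyl group on Se5: `CC(C)(C)/[CH:8]=[CH:9]/[CH2:7][Se@@:5](C)=[O:1]>>CC(C)(C)[C@H:8]([O:1][Se:5]C)[CH:9]=[CH2:7]`. As drawn, from left to right, this step is a [2,3]-sigmatropic rearrangement of an allylic sulfoxide or selenoxide (the Mislow-Evans type). On the left stands an open-chain selenoxide. Se5 carries the methyl group, a double bond to O1 and the methylene carbon C7, and it is drawn with a fixed configuration. C7 is joined to C9, and C9 is joined by a trans double bond to C8, which holds one hydrogen besides the tert-butyl group. On the right stands an open-chain molecule with a terminal vinyl group, made up of C9 and C7, on C8. C8 holds four different groups: hydrogen, tert-butyl, the vinyl group and O1, and it too is drawn with a fixed configuration. O1 links C8 to Se5, and Se5 has two neighbours in all, O1 and its methyl group. The new bond on the product side is C8-O1. The bond that is gone is C7-Se5. C9-C7 rises to a double bond, C8-C9 drops to a single bond, and Se5-O1 drops to a single bond. The comparison is of electronic energies in the gas phase; by reaction energy is meant the difference between the reactant and the product, each at its lowest located minimum; one set of geometries, optimised at B3LYP-D3(BJ)/def2-SVP, serves both levels. This step's reaction energy reads -18.1 kcal/mol at B3LYP-D3(BJ)/def2-SVP and -11.2 kcal/mol at B3LYP-D3(BJ)/def2-TZVP; that is a shift of +6.9 kcal/mol. Within the class, over 139 counted steps, the median shift is +11.6 kcal/mol and eight of ten fall between +6.5 kcal/mol and +13.0 kcal/mol; this step is among those counted and lies inside that span. Given a further step of the class, its reaction energy at B3LYP-D3(BJ)/def2-SVP plus 11.6 kcal/mol stands for the one at B3LYP-D3(BJ)/def2-TZVP; 5.1 kcal/mol is the margin (how far that span reaches from its median); that margin is on the change of level alone. For this step the rule yields -18.1 kcal/mol plus 11.6 kcal/mol, that is -6.5 kcal/mol; the calculation at B3LYP-D3(BJ)/def2-TZVP has -11.2 kcal/mol; the two values lie 4.7 kcal/mol apart, inside the margin.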